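`O=[C:3]1OC[C@:7]12[O:5][CH2:9]2`

A: The forecaster thought first of the shared carbon. It reasoned that C7 would give up two of its bonds at once and be left as a divalent carbon next to O5.

B: Let me set the drawn structures beside that. The reactant is `O=[C:3]1OC[C@:7]12[O:5][CH2:9]2`, the product `O=[C:3]1OC[C-:7]=[O+:5][CH2:9]1`. What do they show?

A: In the reactant a four-membered ring and a three-membered ring share C7. In the product there is one six-membered ring. C3-C7 breaks, C7-C9 breaks, and C3-C9 forms. In the product drawing C7 bears a formal negative charge and O5 a formal positive one.

B: How did the forecaster get from there to a barrier?

A: The forecaster argued that two carbon-carbon bonds would be given up for one new bond plus a costly divalent carbon. It reasoned that the oxygen next to C7 should ease the electron deficiency arising there, and that the carbonyl group should help to accept the migrating carbon. The forecaster concluded that nothing would make the step easy, so it expected a high barrier.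

B: And the look of the transition state?

A: The forecaster pictured a three-centre arrangement of C3, C7 and C9. It reasoned that the step should cost energy overall, so the transition state should be late. Both breaking bonds were expected to be strongly stretched, and the forecaster thought that C7-C9 would be the more stretched of the two.

B: Then the calculation. Whose numbers are these?

A: Let me say that in full.

The data set of Grambow, Pattanaik and Green gives the saddle point and the energies at B97-D3/def2-mSVP: electronic energies in the gas phase, each side as the set optimised it. Ours, at B3LYP-D3(BJ)/def2-SVP on the set's geometries, are the bond orders (Wiberg, IAO basis), the IAO charges and any energy named at that level. The set checked that the motion of the imaginary mode fits the bonds that change, and it reports no path followed down from the saddle point.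

B: What does the geometry at the saddle point look like?

A: The reacting atoms form a ring of three atoms. The calculation gives 1.66 Å for C3-C9 and 1.96 Å for C3-C7 and 1.89 Å for C7-C9 at the transition state. For reference, the calculation puts C3-C7 at 1.52 Å in the reactant and C7-C9 at 1.47 Å.

B: And the new bond in the product?

A: The calculation gives C3-C9 at 1.51 Å in the product.

B: How do the two breaking bonds compare in bond order?

A: On these two bonds: the bond order of C3-C7 at the transition state, 0.35, and that of C7-C9, 0.30, are about the same. For the forming bond the calculation gives a C3-C9 bond order of 0.72 at the transition state, and next to it a C7-O5 bond order of 1.07.

B: How far has the whole set of bonds changed at the saddle point?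

A: On the average share: the three forming and breaking bonds have made 71% of their change in bond order on average. The calculation also gives a synchronicity of 0.94 at the transition state.

B: Does charge build up on C7?

A: The calculation gives 0.13 e on C7 in the reactant and 0.09 e on C7 at the transition state.

B: What about the mode at the saddle point?

A: The calculation gives a single imaginary frequency of 228i cm-1.

B: Now the energies. How high is the climb?

A: The calculation gives a barrier above the reactant that comes to 71.6 kcal/mol. For the balance of the two sides it gives a reaction energy of 23.2 kcal/mol. For the way back it gives a 48.4 kcal/mol reverse barrier above the product.

B: Then item by item. The barrier?

A: On the barrier: the blind forecast of 55.0 kcal/mol for the barrier was 16.6 kcal/mol too low.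

B: The place of the transition state?

A: On its position: the blind forecast that the transition state would be late holds: the transition state is late.

B: The bond to the carbonyl carbon?

A: On C3-C7: the blind forecast of 2.05 Å for C3-C7 at the transition state was 0.09 Å too long, which counts as a hit.

B: And the bond of the former three-membered ring?

A: On C7-C9: the forecast of 2.10 Å for C7-C9 was 0.21 Å too long.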